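Here is what the forecaster saw, and what we now have on our board: `C[C:9]1=[C:1](C=O)[C@:5]2(F)[C:7](=O)[O:11][C@H:2]1[CH:6]=[CH:3]2>>O=[C:7]=[O:11].C[c:9]1[cH:2][cH:6][cH:3][c:5](F)[c:1]1C=O`. The forecaster thought that this drawing should hold an enormous driving force. The step drawn here, read from left to right, is a retro-Diels-Alder loss of carbon dioxide from the bicyclic adduct of a 2-pyrone and an alkyne.

Let us read the reactant slowly, atom by atom. It is a bicycle with three two-atom bridges between C2 and C5: C9 and C1, then C6 and C3, then O11 and C7. The double bonds stand at C1-C9 and C3-C6. C9 carries a methyl group, C1 carries a formyl group, C5 carries fluorine, and C7 carries the carbonyl oxygen. The two bonds that break are C5-C7 and C2-O11, and the O11-C7 bridge leaves as carbon dioxide. The carbon ring that stays behind has six atoms: C1, C9, C2, C6, C3 and C5.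

The forecaster reasoned that the bicycle would be traded for a benzene ring and a very stable small molecule. The forecaster concluded that the transition state should look like the reactant and lie early. The forecaster expected both breaking bonds to be stretched at that point. The forecaster expected C2-O11 to be the shorter of the two there because it would start from a shorter length. C5-C7 joins the fluorine-bearing C5 to the carbonyl carbon C7. The forecaster expected that bond to be the longer one at the saddle point. The forecaster reasoned that the new ring would help the step over its barrier, and it guessed a figure for that height.

Now we go to the structures themselves and take the carbon-carbon link. The optimised bicycle has C5-C7 measuring 1.56 Å at the reactant end of the path, and the saddle point has C5-C7 measuring 1.77 Å at the transition state. The forecast of 2.25 Å for C5-C7 is 0.48 Å longer than the calculated value.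

We do the same for the carbon-oxygen bond, which has C2-O11 measuring 1.46 Å at the reactant end of the path and C2-O11 measuring 1.90 Å at the transition state. The forecast of 2.10 Å for C2-O11 is 0.20 Å longer than the calculated value. The forecast that C5-C7 would be the longer of the two bonds at the saddle point does not hold: C2-O11 is the longer one.

Lengths give us distances, so let us also ask about the bonding at this geometry. For that question, the charges are IAO charges and the bond orders are of Wiberg's kind, in the IAO basis, at B3LYP-D3(BJ)/def2-SVP. The bond order of C2-O11 at the transition state, 0.46, is smaller than that of C5-C7, 0.60. Around the six-membered carbon ring, the calculation has a C3-C6 bond order of 1.69 at the transition state and a C1-C9 bond order of 1.58. The ring bonds at C5 come with a C5-C3 bond order of 1.10 and a C5-C1 bond order of 1.05. Those at C2 come with a C6-C2 bond order of 1.18 and a C2-C9 bond order of 1.13. The departing bridge has an O11-C7 bond order of 1.40.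

How far along is each breaking bond? C5-C7 has made 31% of its change in bond order, and C2-O11 has made 49% of its change in bond order. C2-O11 is further along than C5-C7 at the transition state. The pair comes with a synchronicity of 0.78 at the transition state. Following the path from end to end, the path has a single stage. The two breaking bonds have made 40% of their change in bond order on average at the transition state. The blind forecast that the transition state would be early holds: the saddle point is early.

Now we turn to energies, and we fix the convention on the board: unless something else is named, an energy here is an electronic energy with zero-point energy at ωB97M-V/def2-TZVP on geometries from B3LYP-D3(BJ)/def2-SVP in the gas phase, and a barrier is counted from the minimum at the reactant end of the path. For the whole step we write down a reaction energy in electronic energy with zero-point energy between the minima at the two ends of the path at ωB97M-V/def2-TZVP//B3LYP-D3(BJ)/def2-SVP in the gas phase that comes to -50.4 kcal/mol.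

Next we try a surrounding medium, a polar one and then a nonpolar one. Going from the gas phase to the SMD (solvation model based on density) continuum model of acetonitrile at B3LYP-D3(BJ)/def2-SVP, in electronic energy, moves the barrier, counted from the reactant at its lowest located minimum, by 0.4 kcal/mol, which counts as about the same. Going from the gas phase to the SMD (solvation model based on density) continuum model of toluene at B3LYP-D3(BJ)/def2-SVP, in electronic energy, moves the barrier, counted from the reactant at its lowest located minimum, by 0.2 kcal/mol, which counts as about the same.

That leaves the height of the climb, with the functional and the basis varied. Keeping the structures of the saddle point and of the minima on both sides as B3LYP-D3(BJ)/def2-SVP gave them, the barrier in electronic energy with zero-point energy above the minimum at the reactant end of the path in the gas phase is 13.9 kcal/mol at B3LYP-D3(BJ)/def2-SVP, 12.3 kcal/mol at B3LYP-D3(BJ)/def2-TZVP, 17.4 kcal/mol at PBE0-D3(BJ)/def2-SVP, 16.2 kcal/mol at PBE0-D3(BJ)/def2-TZVP and 18.7 kcal/mol at ωB97M-V/def2-TZVP. The blind forecast of 27.0 kcal/mol for the barrier in electronic energy with zero-point energy above the minimum at the reactant end of the path at ωB97M-V/def2-TZVP//B3LYP-D3(BJ)/def2-SVP in the gas phase lies 8.3 kcal/mol over the calculated value.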